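Question: for the step `CC(C)O[C:3]1=[CH:6][CH:1]=[CH:8][C@H:5]1[SiH3:7]>>CC(C)O[C@:3]1([SiH3:7])[CH:6]=[CH:1][CH:8]=[CH:5]1`, which bonds change, how high is the barrier, and what does the transition state look like?

Answer. The forecaster could see the structures, the bonds that change, the level and the medium, and it could see no number of the calculation. As drawn, from left to right, this step is a [1,5]-sigmatropic shift of a silyl group around a cyclopentadiene ring. In the drawn reactant, the five-membered ring carries the isopropoxy group on C3 through its oxygen and the silyl group on C5, and C3 and C5 are neighbours in the ring. C3 is double-bonded to C6, and C1 is double-bonded to C8. The Si7-C3 bond forms and the Si7-C5 bond breaks. C5-C8 and C6-C1 rise to double bonds, while C3-C6 and C1-C8 drop to single bonds. In the drawn product, C3 carries both the oxygen and the silicon.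

The forecaster pictured a bridged arrangement in which the silicon would be bound to C5 and C3 at once. It reasoned that a large silicon with long, polarizable bonds to carbon would bridge with ease. The forecaster argued that the oxygen lone pair would lose its conjugation with the diene once C3 became a quaternary centre. The step should therefore be uphill, and the forecaster thought this would raise the barrier. The saddle point should for that reason lie closer to the product than to the reactant, which would make it a late transition state. Both silicon-carbon distances should be stretched beyond a normal single bond, and the forecaster expected the forming Si7-C3 to be shorter than the breaking Si7-C5.

Energy comes next. Unless something else is named, an energy here is an electronic energy at ωB97M-V/def2-TZVP on geometries from B3LYP-D3(BJ)/def2-SVP in the gas phase, and a barrier is counted from the minimum at the reactant end of the path. The computed step carries a 13.8 kcal/mol reaction energy in electronic energy between the minima at the two ends of the path at ωB97M-V/def2-TZVP//B3LYP-D3(BJ)/def2-SVP in the gas phase. Its climb comes out as a barrier of 19.0 kcal/mol in electronic energy above the minimum at the reactant end of the path at ωB97M-V/def2-TZVP//B3LYP-D3(BJ)/def2-SVP in the gas phase. The blind forecast of 17.0 kcal/mol for the barrier in electronic energy above the minimum at the reactant end of the path at ωB97M-V/def2-TZVP//B3LYP-D3(BJ)/def2-SVP in the gas phase was 2.0 kcal/mol too low, which counts as a hit.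

Now the geometry. The two ends of the path frame the question: the reactant holds an Si7-C5 distance of 1.91 Å at the reactant end of the path, and the product holds an Si7-C3 distance of 1.96 Å at the product end of the path. The optimised transition state has an Si7-C3 distance of 2.13 Å at the transition state. The forecast of 2.20 Å for Si7-C3 was 0.07 Å too long, which counts as a hit. The bond to C5 stands at an Si7-C5 distance of 2.23 Å. The forecast of 2.30 Å for Si7-C5 was 0.07 Å too long, which counts as a hit. Si7-C5 at the transition state, 2.23 Å, is longer than Si7-C3, 2.13 Å.

How far have the bonds come? Bond orders are Wiberg bond orders in the IAO basis and charges are IAO charges, at B3LYP-D3(BJ)/def2-SVP. The two bonds to silicon show an Si7-C3 bond order of 0.45 at the transition state and an Si7-C5 bond order of 0.37. On the ring, the same structure has a C5-C8 bond order of 1.37 and a C6-C1 bond order of 1.45. Beside them stand a C3-C6 bond order of 1.24 and a C1-C8 bond order of 1.43.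

The charges concern silicon, C5 and C3. Silicon carries a charge of 0.65 e on Si7 at the reactant end of the path and a charge of 0.67 e on Si7 at the transition state. The ring carbon that holds it in the reactant carries a charge of -0.37 e on C5 at the reactant end of the path and a charge of -0.24 e on C5 at the transition state. The carbon that receives it carries a charge of 0.20 e on C3 at the reactant end of the path and a charge of 0.10 e on C3 at the transition state.

The look of the transition state remains. Si7-C3 has covered 58% of the way to its product bond order, and Si7-C5 has covered 60% of the way to its product bond order. On average the two forming and breaking bonds stand at 59% of their change in bond order. The calculation also yields a synchronicity of 0.99 at the transition state. The path has a single stage. The blind forecast that the transition state would be late does not hold: this is a central transition state.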